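I start where the forecaster started. It had the structures in front of it, the bonds that change, the level, the medium and the question. It had no number of the calculation. I walk through the drawing the same way.

The step as drawn is `C[N:6]=[N+:9]=[N-:2].COc1cccc([C:3]#[CH:7])c1>>COc1cccc(-[c:3]2[n:6](C)[n:9][n:2][cH:7]2)c1`. The step drawn here, read from left to right, is a 1,3-dipolar cycloaddition of an azide to an alkyne. Partner A is `C[N:6]=[N+:9]=[N-:2]`, which bears N2, N6 and N9, and partner B is `[CH:7]#[C:3]c1cccc(OC)c1`, which bears C3 and C7.

Now I read the labels, one atom at a time. N6 carries the methyl group. N9 is the middle nitrogen of the chain. N2 is the terminal nitrogen. C3 carries the benzene ring with its methoxy group in the meta position. C7 carries the hydrogen. Two bonds form: N6-C3 and N2-C7. The product holds a five-membered ring. Its members are C3, N6, N9, N2 and C7. The methyl group and the benzene ring end up on neighbouring ring atoms.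

That is all the drawing gives. From here I follow the forecaster. The forecaster reasoned that this addition would be intrinsically slow. It argued that neither frontier-orbital gap would be small. It expected the alkyne to have to bend toward the shape of the product. An extra cost in free energy should come from bringing two molecules together. From these points the forecaster inferred a number for the barrier.

The forecaster judged that the two new bonds should form unevenly. It expected N2-C7 to the terminal carbon to be somewhat more advanced and N6-C3 to lag. Both bonds should still be long at the saddle point. It pictured the ring as only partly bent. The forecaster concluded that the transition state would sit at a central position on the path.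

Now I open the calculation. I take the geometry of the saddle point and commit to one bond at a time. I begin with N6-C3 measuring 2.24 Å at the transition state. The forecast of 2.30 Å for N6-C3 was 0.06 Å too long, which counts as a hit. The other new bond is my next stop. I go on to N2-C7 measuring 2.13 Å. The forecast of 2.15 Å for N2-C7 was 0.02 Å too long, which counts as a hit. For scale I keep N6-C3 measuring 1.37 Å at the product end of the path and N2-C7 measuring 1.36 Å in mind.

Next I check the orbitals. Each partner can give from its HOMO to the LUMO of the other, so there are two pairs to compare. The gap from the HOMO of partner A to the LUMO of partner B at B3LYP-D3(BJ)/def2-SVP, 6.0 eV, is larger than the gap from the HOMO of partner B to the LUMO of partner A at B3LYP-D3(BJ)/def2-SVP, 5.4 eV.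

Now I want the cost of reaching the saddle point. I need my terms fixed before I count anything. Here the level is ωB97M-V/def2-TZVP//B3LYP-D3(BJ)/def2-SVP in the gas phase, energies are told in free energy (harmonic, 1 M) and a barrier is measured from the separated molecules, save where something else is named. The cost splits into two parts: deforming each partner, and the interaction between the deformed partners. I take the deformation to begin with. The electronic distortion energy of partner A at B3LYP-D3(BJ)/def2-SVP in the gas phase, 18.6 kcal/mol, is larger than that of partner B, 8.3 kcal/mol. Against that stands an electronic interaction energy of -13.7 kcal/mol between the two distorted partners at the transition state at B3LYP-D3(BJ)/def2-SVP in the gas phase. I check the books on these three terms. The 18.6 kcal/mol of electronic energy to distort partner A, the 8.3 kcal/mol of electronic energy to distort partner B and the electronic interaction energy of -13.7 kcal/mol between them add up to the barrier of 13.2 kcal/mol in electronic energy above the separated molecules at B3LYP-D3(BJ)/def2-SVP in the gas phase.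

One question remains on the height of the step, and I commit to the answer. The calculation gives a barrier that comes to 29.6 kcal/mol above the separated molecules, in free energy (harmonic, 1 M) at ωB97M-V/def2-TZVP//B3LYP-D3(BJ)/def2-SVP in the gas phase. The blind forecast of 28.5 kcal/mol for the barrier in free energy (harmonic, 1 M) above the separated molecules at ωB97M-V/def2-TZVP//B3LYP-D3(BJ)/def2-SVP in the gas phase was 1.1 kcal/mol too low, which counts as a hit.

What lies past the saddle point? For the whole step I note a -58.0 kcal/mol reaction energy between the separate, relaxed molecules of the two sides, in free energy (harmonic, 1 M) at ωB97M-V/def2-TZVP//B3LYP-D3(BJ)/def2-SVP in the gas phase.

Last comes the look of the saddle point, and for that I need one more measure. By bond order is meant the Wiberg bond order in the IAO basis, by charge the IAO charge, at B3LYP-D3(BJ)/def2-SVP. I read the two new bonds at that point, with N6-C3 with a bond order of 0.25 at the transition state and N2-C7 with a bond order of 0.33. The azide chain shows N6-N9 with a bond order of 1.47 and N9-N2 with a bond order of 2.10. The alkyne unit shows C3-C7 with a bond order of 2.49. I turn these into progress, one bond at a time. N6-C3 stands at 20% of its change in bond order. N2-C7 stands at 24% of its change in bond order. On average the two forming bonds stand at 22% of their change in bond order. The pair comes with a synchronicity of 0.91 at the transition state. At the transition state, N2-C7 and N6-C3 are about equally far along. Along the path the bonds change in one stage. The blind forecast that the transition state would be central does not hold: the transition state is early.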